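`CC(C)CC[C@:6]1([N:7](C)C)[N:8]=[N:4]1`

What exactly changes in this small ring of one carbon and two nitrogens when it gives up its nitrogen?

Start at the ring carbon, C6, and at what it carries. In `CC(C)CC[C@:6]1([N:7](C)C)[N:8]=[N:4]1`, C6 has four neighbours. Two of them are the ring nitrogens, N8 and N4. The third is N7, the nitrogen of a dimethylamino group, which sits directly on C6 and bears two methyl groups. The fourth is a carbon chain: two methylene units in a row, ending in an isopropyl group. C6 carries no hydrogen. The ring has three atoms, N8 and N4 are joined by a double bond, and neither of these two nitrogens carries a substituent.

The whole step as drawn is `CC(C)CC[C@:6]1([N:7](C)C)[N:8]=[N:4]1>>CC(C)CC[C:6][N:7](C)C.[N:8]#[N:4]`. The step drawn here, read from left to right, is a loss of dinitrogen from a diazirine to a carbene.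

Four labelled atoms take part: C6, N7, N8 and N4. Look at the ring bonds of C6. C6-N8 breaks, and C6-N4 breaks in the same step. Two bonds break, and the drawing shows no new bond between atoms that were apart. With those two bonds gone, the three-membered ring is gone as well. N8-N4 rises to a triple bond, and these two atoms, bearing nothing but each other, stand apart as the separate molecule `N#N`. The other product is `CC(C)CC[C:6][N:7](C)C`, where C6 now bears just two neighbours: N7 and the methylene carbon of the chain. C6-N7 is drawn as a single bond on both sides of the arrow.

In this class one molecule passes through the saddle point; level, geometries and harmonic frequencies: B3LYP-D3(BJ)/def2-SVP, gas phase; both barriers count from the reactant at its lowest located minimum. Vibrations keep half a quantum each even at absolute zero: the zero-point energy; its change on the way to the saddle point goes into the barrier. In electronic energy 17.2 kcal/mol, with zero-point energy 15.5 kcal/mol: this reaction's correction comes to -1.7 kcal/mol. In the 53 reactions counted for this class the median correction is -2.0 kcal/mol, four in five from -2.4 kcal/mol to -1.7 kcal/mol. Among these reactions a correction of -2.0 kcal/mol brought the electronic barrier to the one with zero-point energy, within a margin of 0.4 kcal/mol, in at least four cases in five. Here: 17.2 kcal/mol less 2.0 kcal/mol leaves 15.2 kcal/mol, against 15.5 kcal/mol computed: 0.3 kcal/mol apart, inside the margin.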